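`CCC[C:9]#[N+:8][S-:5].NC(=O)[CH:2]=[CH2:4]>>CCC[C:9]1=[N:8][S:5][C@H:2](C(N)=O)[CH2:4]1`

`CCC[C:9]#[N+:8][S-:5].C1CC1[CH:2]=[CH2:4]>>CCC[C:9]1=[N:8][S:5][C@@H:2](C2CC2)[CH2:4]1`

Taken from left to right as drawn, the one reaction is a 1,3-dipolar cycloaddition of a nitrile sulfide to an alkene and so is the other.

The single change between the two drawings is the group on C2: a carbamoyl group in the carbamoyl member, a cyclopropyl group in the cyclopropyl member. The left-hand side of each reaction holds two separate molecules. One is the nitrile sulfide, whose atoms C9, N8 and S5 are linked in a row, with a formal positive charge on N8 and a formal negative charge on S5. The other is the alkene, with its double bond C4-C2 and C4 as the methylene end. The right-hand side holds one molecule, built on a five-membered ring of C9, N8, S5, C2 and C4. In both members this ring has two bonds that the left-hand side lacks: C9-C4 and S5-C2. C4-C2 drops to a single bond. C9-N8, a triple bond on the left, is a double bond on the right. The formal charges on N8 and S5 are gone. The changed group sits directly on C2, one of the atoms whose bonds change: on the left an alkene carbon, on the right a ring carbon bonded to S5 and C4. In the carbamoyl member the atom bound to C2 is a carbonyl carbon; in the cyclopropyl member it is a carbon of a three-membered ring.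

Both reaction energies are defined alike: the difference between the separate, relaxed molecules of the two sides, with the left-hand side subtracted; reaction energies are ranked with their signs, the more negative being the lower, and not ranked at 1.0 kcal/mol or less apart; the level B3LYP-D3(BJ)/def2-SVP and electronic energy are common to the four reaction energies; the structures of reactants and products were optimised once, in the gas phase, and both media use them.

The reaction energies in the gas phase are -46.4 kcal/mol (the carbamoyl member) and -43.8 kcal/mol (the cyclopropyl member); the two differ by 2.6 kcal/mol, with the carbamoyl member the lower.

In a conductor-like polarizable continuum model of acetonitrile, -40.9 kcal/mol is computed as the reaction energy of the carbamoyl member, -41.3 kcal/mol as that of the cyclopropyl member, 0.4 kcal/mol from each other: no lower member is named.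

On paper, the cyclopropyl member's reaction forwards and the carbamoyl member's backwards add up to an exchange, whose energy is the cyclopropyl member's reaction energy less the carbamoyl member's.

The shifts from the gas phase to the conductor-like model of acetonitrile are +5.5 kcal/mol (the carbamoyl member) and +2.5 kcal/mol (the cyclopropyl member): the difference goes from +2.6 kcal/mol to -0.4 kcal/mol, a change of 3.0 kcal/mol.

In this class, where 1,131 pairs of 621 reactions are counted, by size, reaction energies shift by 2.7 kcal/mol in the median and differences change by 0.8 kcal/mol; eight in ten differences change by no more than 1.6 kcal/mol; ranking is possible in the gas phase for 879 pairs: in the conductor-like model of acetonitrile the ranking comes out the same in 811, opposite in 2, too close to call in 66; this pair was itself counted.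

Looking ahead to the next pair of this class, take the difference in the conductor-like model of acetonitrile to be its value in the gas phase: within 1.6 kcal/mol of that value eight times out of ten; the lower member stays the lower in 811 of 879 pairs that can be ranked; one reaction energy alone shifts by 2.7 kcal/mol in the median, at least double the 0.8 kcal/mol of a difference; what is measured is the change of medium, not the error of the continuum model.

Carried over unchanged, this pair's difference would be off by 3.0 kcal/mol, outside the 1.6 kcal/mol allowed; and a ranking is possible in the gas phase (the carbamoyl member lower) but not in the conductor-like model of acetonitrile.

How often such an estimate holds was counted on some computed cases of the class; for further cases it may hold less often.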